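`O=[C:8]1[CH2:9][CH:7]=[CH:4][C@H:5](Cc2ccccc2)[O:2]1>>O=[C:8]=[O:2].c1ccc(C/[CH:5]=[CH:4]\[CH:7]=[CH2:9])cc1`

`O=[C:8]1[CH2:9][CH:7]=[CH:4][C@H:5](c2ccc(C(F)(F)F)cc2)[O:2]1>>O=[C:8]=[O:2].FC(F)(F)c1ccc(/[CH:5]=[CH:4]\[CH:7]=[CH2:9])cc1`

One class holds both reactions shown: taken from left to right as drawn, either one is a retro-hetero-Diels-Alder loss of carbon dioxide from a 3,6-dihydro-2-pyranone to a diene.

Both reactions share the same core: the benzyl member and the 4-(trifluoromethyl)phenyl member each start from one molecule, a six-membered cyclic ester with one carbon-carbon double bond in its ring, and each ends as two molecules. Going round the ring on the left-hand side, O2 is joined to the carbonyl carbon C8, C8 to the methylene carbon C9, C9 to C7, C7 by a double bond to C4, C4 to C5, and C5 back to O2. On the right-hand side stand carbon dioxide, which holds C8, O2 and the carbonyl oxygen, and an open-chain diene with the carbon chain C5, C4, C7, C9. Two ring bonds are gone: C9-C8 breaks and C5-O2 breaks. C9-C7 rises to a double bond, C4-C5 rises to a double bond and O2-C8 rises to a double bond, while C7-C4 drops to a single bond. The one changed group stands on C5, an atom whose bonds change, on both sides of each reaction: in the ring on the left, and at the substituted end of the diene on the right. In the benzyl member, a methylene carbon links C5 to the phenyl ring. In the 4-(trifluoromethyl)phenyl member, a carbon of the aromatic ring is bonded directly to C5, and the trifluoromethyl group stands on the ring carbon opposite it.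

Lower means further towards the negative; at 1.0 kcal/mol or less apart, two reaction energies are too close to call; both reaction energies are defined alike: the difference between the separate, relaxed molecules of the two sides, with the left-hand side subtracted; reactants and products keep the structures optimised at B3LYP-D3(BJ)/def2-SVP, at whichever level their energy is computed; neither the kind of energy nor the medium changes: each number is an electronic reaction energy in the gas phase.

The benzyl member's reaction energy at B3LYP-D3(BJ)/def2-SVP amounts to 7.0 kcal/mol, the 4-(trifluoromethyl)phenyl member's to -1.1 kcal/mol; the 4-(trifluoromethyl)phenyl member's reaction energy is the lower of the two, by 8.1 kcal/mol.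

The reaction energies at B3LYP-D3(BJ)/def2-TZVP are 0.0 kcal/mol (the benzyl member) and -7.8 kcal/mol (the 4-(trifluoromethyl)phenyl member), so that the 4-(trifluoromethyl)phenyl member lies 7.8 kcal/mol lower.

The 4-(trifluoromethyl)phenyl member's reaction energy less the benzyl member's equals the energy of an exchange on paper, in which the 4-(trifluoromethyl)phenyl member's reaction runs forwards and the benzyl member's backwards.

As the level changes, the benzyl member's reaction energy shifts by -7.0 kcal/mol, the 4-(trifluoromethyl)phenyl member's by -6.7 kcal/mol: the difference goes from -8.1 kcal/mol to -7.8 kcal/mol, a change of 0.3 kcal/mol.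

The count for this class covers 387 pairs built from 306 reactions: this change of level shifts a reaction energy by 6.6 kcal/mol and the difference within a pair by 0.3 kcal/mol, median sizes; in eight pairs out of ten the difference changes by at most 0.8 kcal/mol; a lower member is named at B3LYP-D3(BJ)/def2-SVP in 285 pairs; at B3LYP-D3(BJ)/def2-TZVP that member stays lower in 259, gives way in none, and the call is too close in 26; this pair is part of that count.

Given a further pair from this class, no correction is applied: the difference at B3LYP-D3(BJ)/def2-SVP is taken over at B3LYP-D3(BJ)/def2-TZVP, and eight times out of ten that misses by 0.8 kcal/mol or less; the ranking is kept in 259 of 285 ranked pairs; one reaction energy alone shifts by 6.6 kcal/mol in the median, at least double the 0.3 kcal/mol of a difference; what is measured is the change of level, not the error of either level.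

Held against that rule, this pair's difference changes by 0.3 kcal/mol, within the rule's 0.8 kcal/mol; and the 4-(trifluoromethyl)phenyl member keeps the lower reaction energy from B3LYP-D3(BJ)/def2-SVP to B3LYP-D3(BJ)/def2-TZVP.

How often such an estimate holds was counted on some computed cases of the class; for further cases it may hold less often.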